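We begin with what the forecaster saw: the structures, the bonds that change, the level and the medium. It saw no number of the calculation.

On the board stands `[CH2:5]=[CH:4][O:7][CH2:8]/[CH:6]=[CH:1]/c1ccc(C(=O)OC)cc1`. O7 carries a vinyl group made of C4 and C5, and O7 is also bound to the methylene carbon C8. C8 is bound to C6, C6 is double-bonded to C1, and C1 carries a benzene ring with an ester group in the para position. In this step C5-C1 forms and O7-C8 breaks. C4-O7 rises to a double bond and C8-C6 rises to a double bond. C5-C4 drops to a single bond and C6-C1 drops to a single bond. The product is `[CH2:8]=[CH:6][C@H:1]([CH2:5][CH:4]=[O:7])c1ccc(C(=O)OC)cc1`, with an aldehyde at C4 and a new terminal vinyl group on C1. The reacting atoms form a ring of six atoms, and its shape is a boat.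

The forecaster reasoned that C1 would pyramidalize and that the ring on C1 would lose its conjugation with the double bond. It expected this loss to raise the barrier somewhat. The forecaster argued that the electron-poor ring could delocalize developing charge and partly compensate. The forecaster thought that the boat would add eclipsing and weaken orbital overlap, which would push the barrier up further. It reasoned that the lost conjugation would keep the new C5-C1 bond quite long at the transition state. The forecaster expected O7-C8 to be substantially stretched because the oxygen end should benefit from developing carbonyl character. It expected the breaking bond to be the shorter of the two. The forecaster pictured a transition state midway between reactant and product in its bonding change.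

Now we turn to the calculation and take the geometry. The saddle point has a single imaginary frequency of 365i cm-1, and the path runs in one stage. For the carbon-oxygen bond that breaks, we have an O7-C8 distance of 1.42 Å at the reactant end of the path and an O7-C8 distance of 2.05 Å at the transition state. The forecast of 1.95 Å for O7-C8 was 0.10 Å too short, which counts as a hit. Across the ring we find a C5-C1 distance of 1.55 Å at the product end of the path and a C5-C1 distance of 2.47 Å at the transition state. The forecast of 2.35 Å for C5-C1 was 0.12 Å too short, which counts as a hit.

What does it cost to reach this saddle point? Energies are given in electronic energy at ωB97M-V/def2-TZVP//B3LYP-D3(BJ)/def2-SVP in the gas phase, unless something else is named, and a barrier is counted from the minimum at the reactant end of the path. The calculation gives a 37.2 kcal/mol barrier in electronic energy above the minimum at the reactant end of the path at ωB97M-V/def2-TZVP//B3LYP-D3(BJ)/def2-SVP in the gas phase. The blind forecast of 33.0 kcal/mol for the barrier in electronic energy above the minimum at the reactant end of the path at ωB97M-V/def2-TZVP//B3LYP-D3(BJ)/def2-SVP in the gas phase was 4.2 kcal/mol too low. Next comes a reaction energy in electronic energy between the minima at the two ends of the path at ωB97M-V/def2-TZVP//B3LYP-D3(BJ)/def2-SVP in the gas phase that comes to -13.3 kcal/mol.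

How far have the bonds come at the saddle point? By bond order is meant the Wiberg bond order in the IAO basis, by charge the IAO charge, at B3LYP-D3(BJ)/def2-SVP. The two bonds that form and break appear as C5-C1 with a bond order of 0.26 at the transition state and O7-C8 with a bond order of 0.33. Around the ring the saddle point holds C4-O7 with a bond order of 1.45 and C5-C4 with a bond order of 1.50. The other side of the ring has C8-C6 with a bond order of 1.47 and C6-C1 with a bond order of 1.44. For the charges we read -0.33 e on O7 at the reactant end of the path, then -0.43 e on O7 at the transition state. The methylene end gives -0.04 e on C8 at the reactant end of the path, then -0.14 e on C8 at the transition state.

C5-C1 has made 27% of its change in bond order, and O7-C8 has made 65% of its change in bond order. O7-C8 is further along than C5-C1 at the transition state. C5-C1 makes up 38% of the stretching of the two forming and breaking bonds in the imaginary mode, and O7-C8 makes up 62% of the stretching of the two forming and breaking bonds in the imaginary mode. The two forming and breaking bonds have made 46% of their change in bond order on average at the transition state. The calculation also has a synchronicity of 0.59 at the transition state. That leaves the position of the saddle point on the path: the blind forecast that the transition state would be central holds: this is a central transition state.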